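`C[CH:8]=[N+:6]=[N-:1].C/[CH:7]=[CH:5]\C=O`

The ring in which the bonds change has five atoms, C8, N6, N1, C5 and C7, and it stands closed on the right of this reaction: `C[CH:8]=[N+:6]=[N-:1].C/[CH:7]=[CH:5]\C=O>>C[C@H:8]1[N:6]=[N:1][C@@H:5](C=O)[C@H:7]1C`.

As drawn, from left to right, this step is a 1,3-dipolar cycloaddition of a diazo compound to an alkene.

What does each side hold? On the left stands diazoethane, a chain of C8, N6 and N1 with a formal positive charge on N6 and a formal negative charge on N1. Beside it stands crotonaldehyde, whose carbon-carbon double bond runs between C7 and C5. On the right stands one molecule, a pyrazoline with N6 and N1 doubly bonded and no formal charges.

Which bonds are new? C8-C7 forms and N1-C5 forms, and these two bonds close the ring.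

Which bonds are lost? C8-N6 drops to a single bond, and C7-C5 drops to a single bond.

What sits at the reacting atoms? C8 and C7 each carry a methyl group and a hydrogen, and C5 carries a formyl group and a hydrogen. On the left, the methyl group on C7 and the formyl group on C5 stand cis across the double bond. On the right, C8, C7 and C5 are stereocentres, each with its configuration drawn.

Energies, geometries and harmonic frequencies alike come from B3LYP-D3(BJ)/def2-SVP, gas phase; the two reaction energies told here are taken between the separate, relaxed molecules of the two sides, as the product side's energy less the reactant side's; in this class two molecules become one; 298.15 K, every species an ideal gas at 1 atm.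

In electronic energy the reaction energy is -29.2 kcal/mol, in free energy -10.4 kcal/mol: this step's correction comes to +18.8 kcal/mol.

By itself the entropy term is +15.7 kcal/mol: of two molecules' translation and rotation only one molecule's is left in the product; beside the entropy term stands +3.1 kcal/mol of zero-point energy and thermal enthalpy.

Over 22,021 computed steps of every class in which two molecules become one (up to 28 non-hydrogen atoms), the correction has a median of +18.1 kcal/mol, and four in five lie between +16.1 kcal/mol and +19.7 kcal/mol; so a step of no known class is estimated by its electronic reaction energy plus 18.1 kcal/mol, with 2.0 kcal/mol as the margin. That margin comes from the classes counted, most of them cycloadditions, and does not hold for every class: many steps that join two molecules add only about 15 kcal/mol.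

In this one class 719 steps are counted: median correction +18.4 kcal/mol, four fifths of them between +17.2 kcal/mol and +19.5 kcal/mol; this step lies inside that range.

The reaction energy in free energy of a further step of this class is estimated by its electronic reaction energy plus 18.4 kcal/mol, the margin being 1.2 kcal/mol (how far that range reaches from its median); the two margins come from how far the corrections scatter; the error of the level itself is in neither.

On this step, by the count of molecules alone, -29.2 kcal/mol plus 18.1 kcal/mol gives -11.1 kcal/mol, 0.7 kcal/mol from the computed -10.4 kcal/mol: inside the count's margin of 2.0 kcal/mol.

The class's rule on this step: -29.2 kcal/mol plus 18.4 kcal/mol gives -10.8 kcal/mol, 0.4 kcal/mol from the computed -10.4 kcal/mol, inside the class's margin of 1.2 kcal/mol; here the class's rule comes nearer. B3LYP-D3(BJ)/def2-SVP puts this step's electronic reaction energy too high: on the same geometries ωB97M-V/def2-TZVP gives -37.6 kcal/mol.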